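Notes to self on `C[CH:7]([O:4]N)[CH2:8][CH3:6]>>C[CH:7]=[CH2:8].N[O:4][CH3:6]`. Start with what sits where in `[CH3:6][CH2:8][CH:7](C)[O:4]N`. C7 is a secondary carbon: it carries a methyl group, the oxygen O4 and the methylene C8. O4 has an amino group on its other side. C8 carries the terminal methyl carbon C6. The products are propene, `C=CC`, and `CON`.

Bookkeeping from the drawing: C6-O4 forms, C8-C6 breaks, C7-O4 breaks, and C7-C8 rises to a double bond. The methyl carbon has to leave C8 and end up on oxygen while that oxygen lets go of C7. The reacting atoms C6, C8, C7 and O4 make a ring of four atoms at the transition state.

What would one expect from the structures alone? The forecaster reasoned that a saturated carbon bridging across such a ring would overlap poorly and would get no polar or radical help, so the shift should be costly. It thought the amino group on oxygen would make for a somewhat better leaving partner, and it expected some positive character on C7 to ease things mildly. For the geometry, the forecaster expected C7-O4 to be strongly stretched, since the developing double bond should make that cleavage easier than assembling the new bond. It expected C6-O4 to be a little longer still, because the methyl carbon could not approach oxygen closely while still attached to C8. The forecaster concluded that the breaking carbon-oxygen bond would be further along than the forming one.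

Now the saddle point itself. The optimised structure has lengths of 2.05 Å for C6-O4 and 2.29 Å for C8-C6 and 1.97 Å for C7-O4 at the transition state. For reference, the starting geometry has a C7-O4 distance of 1.43 Å at the reactant end of the path and a C8-C6 distance of 1.53 Å. On the new bond to oxygen: the blind forecast of 2.05 Å for C6-O4 at the transition state is exactly the calculated value and counts as a hit. The forecast of 1.98 Å for C7-O4 is 0.01 Å longer than the calculated value and counts as a hit.

How far has each bond come? A convention for my later self: charges are IAO charges and bond orders are Wiberg bond orders in the IAO basis. In the calculation, C7-O4 has made 61% of its change in bond order at the transition state, and C6-O4 has made 45% of its change in bond order. For the two breaking bonds, C7-O4 and C8-C6 are about equally far along at the transition state. As to breaking against forming, the blind forecast that C7-O4 would be further along than C6-O4 at the transition state has the numbers leaning in its favour: they put C7-O4 ahead, though not by enough on every measure for a firm call. Where the structure lies between the two ends: the saddle point is central.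

How high is the climb? One more convention: energies are given in electronic energy at B3LYP-D3(BJ)/def2-SVP in the gas phase, unless something else is named, and a barrier is counted from the minimum at the reactant end of the path. The step ends at a 24.5 kcal/mol reaction energy in electronic energy between the minima at the two ends of the path at B3LYP-D3(BJ)/def2-SVP in the gas phase. The calculation gives a barrier in electronic energy above the minimum at the reactant end of the path at B3LYP-D3(BJ)/def2-SVP in the gas phase that comes to 96.0 kcal/mol. Against that number, the blind forecast of 68.0 kcal/mol for the barrier in electronic energy above the minimum at the reactant end of the path at B3LYP-D3(BJ)/def2-SVP in the gas phase lies 28.0 kcal/mol under the calculated value.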